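How high is the barrier in this step, `n1c(c(c(cc1C(=O)NCc1ccc(S(C)(=O)=O)cc1)N)/C=C/[C:9]#[CH:4])OCC.COc1ccc(cc1)[N:8]=[N+:3]=[N-:5]>>O=S(=O)(c1ccc(cc1)CNC(=O)c1cc(N)c(/C=C/[c:9]2[n:8](-c3ccc(cc3)OC)[n:3][n:5][cH:4]2)c(OCC)n1)C`, and how far apart are the reacting atoms at the transition state?

The forecaster reasoned that both new bonds would form in one transition state. It thought that the azide would have to bend strongly and that the alkyne would have to bend as well before much bonding came back. To the forecaster, this distortion was the main source of the barrier. It thought that conjugation of the alkyne with the alkene and the aminopyridine should stabilise the transition state slightly. The forecaster pictured the two partners as a bound pair, with their large ring surfaces and polar groups stacked. It reasoned that some of this attraction would be lost at the ordered transition state, and that the barrier should go up. The forecaster expected some further cost from contact between the aryl group on N8 and the vinyl group on C9. The forecaster concluded that its figure for the barrier should include all of these.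

For the geometry, the forecaster reasoned that C4 was unhindered. It reasoned that the conjugated substituent would best stabilise developing bonding there, with charge or radical character building up on C9 next to the vinyl group. The forecaster expected C4-N5 to be the shorter new bond at the transition state. The forecaster expected C9-N8 between two substituted centres to be the longer one.

Now let us set the forecast aside and take the calculation one question at a time.

In kind, the step is a cycloaddition of an azide to a terminal alkyne that gives the 1,5-triazole.

Look at the drawing patiently. The alkyne ends in C4, which bears a hydrogen, and its other carbon, C9, carries the vinyl group. In the azide, N8 bears the methoxyphenyl ring, N3 is the central nitrogen and N5 is the terminal one. The new bonds are C4-N5 and C9-N8, and a ring closes through C4, N5, N3, N8 and C9.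

We can now ask about energy.

A neural network potential named OrbMol v2 gave structures and energies. The potential imitates ωB97M-V/def2-TZVPD. Geometries and energies both include a correction from a small network taught on related steps at the potential's target DFT level.

Numbers mean gas-phase electronic energy, measured from the two partners' complex.

For the height itself, the calculation arrives at a barrier that comes to 32.4 kcal/mol. The blind forecast of 24.0 kcal/mol for the barrier was 8.4 kcal/mol too low. The barrier counts from a single conformer and arrangement of the partners, and a lower one is not ruled out.

The step as a whole carries a -56.9 kcal/mol reaction energy between the two end minima.

Next we look inside the saddle point, and one convention comes along. GFN2-xTB yielded the Wiberg bond orders and the charges.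

For the two bonds being made, the calculation shows C4-N5 with a bond order of 0.31 at the saddle and C9-N8 with a bond order of 0.21. Within the two partners, the same structure has C4-C9 with a bond order of 2.50, N8-N3 with a bond order of 1.44 and N3-N5 with a bond order of 2.06.

Now for distances, and a yardstick helps. The triazole ring of the product has C4-N5 measuring 1.36 Å at the path's end and a C9-N8 distance of 1.36 Å at the end of the path.

Turn to the terminal carbon C4, where the optimised structure has C4-N5 of length 2.09 Å at the saddle. The guess of 2.07 Å for C4-N5 proved 0.02 Å too short.

At C9, the alkyne carbon that bears the vinyl group, the computed structure has a C9-N8 separation of 2.19 Å at the saddle. The forecast of 2.28 Å for C9-N8 ended up 0.09 Å too long.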